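Look at the left side of `COC(=O)[C:6](/[CH:9]=[N:4]/c1cccc(OC)c1)=[N+:5]=[N-:2]>>COC(=O)[c:6]1[cH:9][n:4](-c2cccc(OC)c2)[n:2][n:5]1` and start with the groups on and next to the reacting atoms.

The step drawn here, read from left to right, is a ring closure of an alpha-diazoimine to a 1,2,3-triazole.

What do you have on the left? One open-chain molecule. C6 carries the ester group and also the diazo unit, with N5 as its middle atom, formally positive, and N2 as its end atom, formally negative. Next to C6 stands C9, which bears one hydrogen and is double-bonded to the imine nitrogen N4. And on N4? An aryl ring with a methoxy group meta to the point of attachment.

What do you have on the right? One neutral molecule built from the same atoms, with a five-membered ring whose members, in order, are C6, C9, N4, N2 and N5. The formal charges of the diazo unit are gone.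

Which bond is new? N4-N2 forms: the imine nitrogen and the end atom of the diazo unit, unconnected on the left, are joined, and that closes the ring. N2, a terminal atom on the left, now has a ring neighbour on each side. Which bond is gone? No link between two atoms is lost. Write the ring with alternating single and double bonds, and you can read off the rest: N4-C9 and C6-N5, double on the left, drop to single bonds, and C9-C6, single on the left, rises to a double bond.

Throughout this class one molecule becomes another; the level is B3LYP-D3(BJ)/def2-SVP in the gas phase, for geometries and harmonic frequencies too; both reaction energies are taken between the reactant and the product, each at its lowest located minimum, the reactant side's energy being taken off the product side's. For this step the calculation gives a reaction energy of -14.8 kcal/mol in electronic energy and of -12.8 kcal/mol with zero-point energy: its correction is +2.0 kcal/mol. Every vibration keeps some energy even at absolute zero, its zero-point energy; no molecule is gained or lost here, so the correction reflects stiffer or softer vibrations, not more or fewer of them. Whatever the class, over 14,077 computed steps in which one molecule becomes another, the largest with 26 non-hydrogen atoms, the corrections centre on a median of 0.0 kcal/mol, with four in five between -0.9 kcal/mol and +1.8 kcal/mol; so a step of no known class is estimated by its electronic reaction energy unchanged, with 1.8 kcal/mol as the margin. In this one class 92 steps are counted: median correction +2.1 kcal/mol, four fifths of them between +1.8 kcal/mol and +2.5 kcal/mol; this step lies inside that range. On a further step of the class the estimate of the reaction energy with zero-point energy is its electronic reaction energy plus 2.1 kcal/mol, give or take 0.4 kcal/mol (how far that range reaches from its median); the margins told here describe the correction's spread, not the reaction energy's accuracy. Here the rule by the count of molecules leaves -14.8 kcal/mol as it stands, and the calculation gives -12.8 kcal/mol: a gap of 2.0 kcal/mol, outside that rule's margin of 1.8 kcal/mol. With the class's median instead, -14.8 kcal/mol plus 2.1 kcal/mol makes -12.7 kcal/mol, 0.1 kcal/mol away from the computed -12.8 kcal/mol, inside the class's margin of 0.4 kcal/mol; here the class's rule comes nearer.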